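The question is how high the barrier of the step below stands, and how that number shifts with the kind of energy and with the level.

In the drawn step, `Fc1cccc([N:8]=[N+:9]=[N-:3])c1.CS(=O)(=O)/[CH:6]=[CH:5]/C>>CS(=O)(=O)[C@H:6]1[N:3]=[N:9][N:8](c2cccc(F)c2)[C@@H:5]1C`, N8 carries a phenyl ring with a fluorine meta to it, N3 is the terminal nitrogen of the azide, and N9 stands between them. On the alkene, C6 carries the methylsulfonyl group and C5 carries the methyl group, trans to each other. Two bonds must form, N8-C5 and N3-C6, and C5-C6 drops to a single bond, as does N8-N9. As drawn, from left to right, this step is a 1,3-dipolar cycloaddition of an azide to an alkene.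

The forecaster reasoned that the sulfonyl group would draw electron density out of the alkene. It judged that the meta fluorine would dampen N8 only slightly. It reasoned that the methyl group on C5 would leave the alkene a little less electron poor, and that this should put the barrier somewhat above that of the case with no methyl. The forecaster thought that turning two pi bonds into two sigma bonds would release energy. It assumed that the new ring and the azide's lost stabilisation would hold that release back.

For the numbers, unless something else is named, an energy here is an electronic energy at ωB97M-V/def2-TZVP on geometries from B3LYP-D3(BJ)/def2-SVP in the gas phase and a barrier is counted from the separated molecules. The calculation finds an 18.5 kcal/mol barrier at ωB97M-V/def2-TZVP//B3LYP-D3(BJ)/def2-SVP in the gas phase, in electronic energy, above the separated molecules. The blind forecast of 22.0 kcal/mol for the barrier in electronic energy above the separated molecules at ωB97M-V/def2-TZVP//B3LYP-D3(BJ)/def2-SVP in the gas phase was 3.5 kcal/mol too high.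

Zero-point energy comes next, with a 19.5 kcal/mol barrier at ωB97M-V/def2-TZVP//B3LYP-D3(BJ)/def2-SVP in the gas phase, in electronic energy with zero-point energy, above the separated molecules. The enthalpy of activation is the enthalpy of the saddle point minus that of the separated molecules. The step then shows a 19.1 kcal/mol barrier at ωB97M-V/def2-TZVP//B3LYP-D3(BJ)/def2-SVP in the gas phase, in enthalpy, above the separated molecules. Free energy brings a 32.0 kcal/mol barrier at ωB97M-V/def2-TZVP//B3LYP-D3(BJ)/def2-SVP in the gas phase, in free energy (harmonic, 1 atm), above the separated molecules. Treating the low modes after Grimme gives a 33.6 kcal/mol barrier at ωB97M-V/def2-TZVP//B3LYP-D3(BJ)/def2-SVP in the gas phase, in free energy (low modes after Grimme, 1 atm), above the separated molecules. Changing the standard state brings a 30.1 kcal/mol barrier at ωB97M-V/def2-TZVP//B3LYP-D3(BJ)/def2-SVP in the gas phase, in free energy (harmonic, 1 M), above the separated molecules. The low-mode treatment in that same standard state leaves a 31.7 kcal/mol barrier at ωB97M-V/def2-TZVP//B3LYP-D3(BJ)/def2-SVP in the gas phase, in free energy (low modes after Grimme, 1 M), above the separated molecules.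

Now the level of theory, on unchanged geometries: the barrier in electronic energy above the separated molecules in the gas phase, always with the saddle point and the minima on both sides as optimised at B3LYP-D3(BJ)/def2-SVP, comes to 11.3 kcal/mol at B3LYP-D3(BJ)/def2-SVP, 10.4 kcal/mol at B3LYP-D3(BJ)/6-31G(d), 15.8 kcal/mol at B3LYP-D3(BJ)/def2-TZVP, 16.2 kcal/mol at M06-2X/6-31G(d) and 18.5 kcal/mol at ωB97M-V/def2-TZVP. Taking the levels one at a time, set against B3LYP-D3(BJ)/def2-SVP, B3LYP-D3(BJ)/6-31G(d)//B3LYP-D3(BJ)/def2-SVP moves the barrier, counted from the separated molecules, by 0.9 kcal/mol: the two values count as about the same; both barriers are in electronic energy in the gas phase. Next, set against B3LYP-D3(BJ)/def2-SVP, B3LYP-D3(BJ)/def2-TZVP//B3LYP-D3(BJ)/def2-SVP raises the barrier, counted from the separated molecules, by 4.5 kcal/mol; both barriers are in electronic energy in the gas phase. Finally, set against B3LYP-D3(BJ)/def2-SVP, M06-2X/6-31G(d)//B3LYP-D3(BJ)/def2-SVP raises the barrier, counted from the separated molecules, by 4.9 kcal/mol; both barriers are in electronic energy in the gas phase.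

The step leads to the product `C[C@@H]1[C@@H](S(C)(=O)=O)N=NN1c1cccc(F)c1`. The path has a reaction energy of -24.1 kcal/mol at ωB97M-V/def2-TZVP//B3LYP-D3(BJ)/def2-SVP in the gas phase, in electronic energy, between the minima at the two ends of the path. The same path shows a reaction energy of -20.7 kcal/mol at B3LYP-D3(BJ)/def2-SVP in the gas phase, in electronic energy, between the minima at the two ends of the path. The two sides show a reaction energy of -31.4 kcal/mol at ωB97M-V/def2-TZVP//B3LYP-D3(BJ)/def2-SVP in the gas phase, in electronic energy, between the separate, relaxed molecules of the two sides. The blind forecast of -28.0 kcal/mol for the reaction energy in electronic energy between the separate, relaxed molecules of the two sides at ωB97M-V/def2-TZVP//B3LYP-D3(BJ)/def2-SVP in the gas phase was 3.4 kcal/mol too high.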